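Let us begin with what the two paths share. Both start from the same pair of molecules. One is `C/[N+:2]([O-:4])=[CH:8]/C1CC1`: N2 carries a methyl group and a formal positive charge, O4 is bonded to N2 and carries a formal negative charge, and a double bond joins N2 to C8, which bears a cyclopropyl group and one hydrogen. The other is `CO[C:5]#[C:9]C`: a triple bond joins C5 to C9, C5 carries the methoxy group and C9 a methyl group.

What has to happen? O4 and C8 are the two ends of a chain of three atoms through N2, and each end takes one carbon of the triple bond. Count the atoms of the new ring: O4, N2, C8, C5 and C9 make five, on either path. On each path two new bonds form, C8-N2 drops to a single bond, and C5-C9 drops to a double bond. Notice what stays put: the cyclopropyl group on C8, the methyl group on N2, the methoxy group on C5.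

So where is the fork? It lies in which carbon of the triple bond goes to which end. On the methoxy-bearing carbon at carbon path, C8-C5 forms and O4-C9 forms: `C/[N+:2]([O-:4])=[CH:8]/C1CC1.CO[C:5]#[C:9]C>>CO[C:5]1=[C:9](C)[O:4][N:2](C)[C@H:8]1C1CC1`. On the methoxy-bearing carbon at oxygen path the partners swap, and C8-C9 forms with O4-C5: `C/[N+:2]([O-:4])=[CH:8]/C1CC1.CO[C:5]#[C:9]C>>CO[C:5]1=[C:9](C)[C@H:8](C2CC2)[N:2](C)[O:4]1`. In `CO[C:5]1=[C:9](C)[O:4][N:2](C)[C@H:8]1C1CC1` the ring oxygen O4 is bonded to C9, the carbon with the methyl group; in `CO[C:5]1=[C:9](C)[C@H:8](C2CC2)[N:2](C)[O:4]1` O4 is bonded to C5, the carbon with the methoxy group.

That leaves you with open questions. How high is the barrier on each path? How far apart are the two barriers? How do the charges at the two transition states compare? And the two reaction energies?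

Follow each path to its saddle point. On both, the reacting atoms form a ring of five atoms at the transition state. Before you read any charge, fix the terms: by bond order is meant the Wiberg bond order in the IAO basis, by charge the IAO charge, at B3LYP-D3(BJ)/def2-SVP. Where along the way does the saddle point stand? The transition state is early in both paths.

How high is it? For the energies, the setting, unless another is named: electronic energy, ωB97M-V/def2-TZVP//B3LYP-D3(BJ)/def2-SVP, the gas phase, with a barrier measured from the separated molecules. The barrier in electronic energy above the separated molecules at ωB97M-V/def2-TZVP//B3LYP-D3(BJ)/def2-SVP in the gas phase on the methoxy-bearing carbon at oxygen path, 13.4 kcal/mol, and that on the methoxy-bearing carbon at carbon path, 13.9 kcal/mol, are about the same. Now the distance between the two: the barrier in electronic energy above the separated molecules at ωB97M-V/def2-TZVP//B3LYP-D3(BJ)/def2-SVP in the gas phase of the methoxy-bearing carbon at carbon path and that of the methoxy-bearing carbon at oxygen path lie 0.5 kcal/mol apart, which counts as about the same. And the verdict? The methoxy-bearing carbon at oxygen path and the methoxy-bearing carbon at carbon path lie too close to name a winner.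

What differs between the two transition states? Begin with the shared ground: the two paths are about the same in the mean share of their change in bond order that the two forming bonds have made, the charge on C8 and the synchronicity, all at the transition state. Turn to O4, the atom that meets a different carbon on each path. The charge on O4 at the transition state of the methoxy-bearing carbon at carbon path, -0.45 e, is more positive than that at the transition state of the methoxy-bearing carbon at oxygen path, -0.50 e.

Now take the carbons of the triple bond, path by path. Where C5 heads for C8 and C9 for O4, you see C5 with a charge of 0.06 e at the transition state of the methoxy-bearing carbon at carbon path and C9 with a charge of -0.09 e. Where C9 heads for C8 and C5 for O4, you see C9 with a charge of -0.17 e at the transition state of the methoxy-bearing carbon at oxygen path and C5 with a charge of 0.16 e.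

And the two products, how do they stand against the starting molecules? The reaction energy in electronic energy between the separate, relaxed molecules of the two sides at ωB97M-V/def2-TZVP//B3LYP-D3(BJ)/def2-SVP in the gas phase on the methoxy-bearing carbon at carbon path, -54.7 kcal/mol, is higher than that on the methoxy-bearing carbon at oxygen path, -59.0 kcal/mol.

Set a second pair of barriers beside the pair you met above: the barrier in electronic energy above the separated molecules at B3LYP-D3(BJ)/def2-SVP in the gas phase on the methoxy-bearing carbon at oxygen path, 8.3 kcal/mol, and that on the methoxy-bearing carbon at carbon path, 9.1 kcal/mol, are about the same.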